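Start with the groups on and next to the reacting atoms, and read them off the reaction as drawn: `COc1ccc([CH:2]=[N+:1]=[N-:5])cc1.Cl[C:6]#[CH:7]>>COc1ccc([C@H:2]2[N:1]=[N:5][CH:7]=[C:6]2Cl)cc1`. The step drawn here, read from left to right, is a 1,3-dipolar cycloaddition of a diazo compound to an alkyne.

What sits on C2 in the diazo compound? One hydrogen and a benzene ring, and that ring carries a methoxy group at the position opposite C2. C2 is doubly bonded to N1, which bears a formal positive charge, and N1 is joined to the terminal nitrogen N5, which bears a formal negative charge. So you have a chain of three atoms, C2, N1 and N5, with nothing on N5 beyond N1. Now the alkyne. What does it carry? C6 bears a chlorine atom, C7 bears a hydrogen, and the two carbons are joined by a triple bond.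

Which bonds change, then? Two bonds form. C2-C6 is a new carbon-carbon bond, joining the diazo carbon to the alkyne carbon that bears chlorine. N5-C7 is a new bond, joining the terminal nitrogen to the alkyne carbon that bears hydrogen. C2-N1 drops to a single bond. C6-C7, a triple bond as drawn, is a double bond in the product. Does anything leave? Nothing does: every atom of both molecules is still there at the end.

What is new in the product? A five-membered ring of C2, N1, N5, C7 and C6, with no formal charge on either nitrogen. C2 is now a saturated ring carbon that keeps its hydrogen and its methoxy-substituted benzene ring, C6 keeps its chlorine, and C7 keeps its hydrogen.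

Electronic energies in the gas phase, barriers from the separated molecules; both levels on geometries from B3LYP-D3(BJ)/def2-SVP. +2.2 kcal/mol: by so much this step's barrier moves from B3LYP-D3(BJ)/def2-SVP, 10.9 kcal/mol, to B3LYP-D3(BJ)/def2-TZVP, 13.1 kcal/mol. In its class, 226 steps computed alike, the same change comes to +2.8 kcal/mol in the median and to between +1.8 kcal/mol and +4.6 kcal/mol in eight of ten: this step lies inside that span. A next step of this class computed alike: its barrier at B3LYP-D3(BJ)/def2-SVP plus the class's median, give or take 1.8 kcal/mol, is what to expect at B3LYP-D3(BJ)/def2-TZVP: it held in eight of ten or more of these steps. This step's own sum, 13.7 kcal/mol, misses its barrier at B3LYP-D3(BJ)/def2-TZVP by 0.6 kcal/mol: within the allowance.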